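Nothing here is taken on trust, and the drawing comes first: `O=c1o[cH:1][cH:5][c:2](-c2ccccc2)[cH:8]1.CO[C:4]#[CH:7]>>CO[C:4]1=[CH:7][C@@H:1]2OC(=O)[C@H:8]1[C:2](c1ccccc1)=[CH:5]2`. C1 carries a hydrogen and sits next to the ring oxygen of `O=c1[cH:8][c:2](-c2ccccc2)[cH:5][cH:1]o1`. C8 also carries a hydrogen and sits next to the carbonyl carbon. The phenyl group stands on C2, a neighbour of C8. In `[CH:7]#[C:4]OC` the methoxy group stands on C4, and C7 carries the hydrogen. C8-C4 and C1-C7 are the two bonds that form, C2-C5 rises to a double bond, C4-C7 drops from a triple to a double bond, and C1-C5 and C2-C8 drop to single bonds. The ring oxygen and the carbonyl carbon remain in the drawn product as a bridge between C1 and C8.

The step drawn here, read from left to right, is a Diels-Alder reaction of a 2-pyrone with an alkyne.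

The forecaster reasoned that the methoxy group would polarise the alkyne, with C7 as its nucleophilic end and C4 as its electrophilic end. It reasoned that C1 would be electrophilic and that C8 would be the nucleophilic site of the pyrone. The forecaster concluded that C1-C7 would change before C8-C4 along the path. The forecaster thought that the pyrone would be a reluctant diene and that the alkyne would be a poor partner. It argued that the match between the two polarised partners should pull the barrier down. The transition state was expected to be central. A single transition state was expected with no intermediate behind it, so the path should run in one stage.

Now for the path itself. Energies are given in electronic energy at B3LYP-D3(BJ)/def2-SVP in the gas phase, unless something else is named, and a barrier is counted from the complex of the two partners. The charges are IAO charges and the bond orders are of Wiberg's kind, in the IAO basis.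

How far does C8 stand from C4, and C1 from C7? 24% into the stretch of the path in which the bonds change, the electronic energy at B3LYP-D3(BJ)/def2-SVP in the gas phase stands at 23.9 kcal/mol above the complex of the two partners; C8-C4 is 2.36 Å long (bond order 0.16), C1-C7 is 2.42 Å long (0.16).

Where does the transition state lie? The transition state comes at 37% of the stretch of the path in which the bonds change.

How high is the barrier? The calculation finds a barrier in electronic energy above the complex of the two partners at ωB97M-V/def2-TZVP//B3LYP-D3(BJ)/def2-SVP in the gas phase that comes to 28.1 kcal/mol. Beside it stands a barrier in electronic energy above the complex of the two partners at B3LYP-D3(BJ)/def2-SVP in the gas phase that comes to 26.3 kcal/mol. The blind forecast of 22.0 kcal/mol for the barrier in electronic energy above the complex of the two partners at B3LYP-D3(BJ)/def2-SVP in the gas phase was 4.3 kcal/mol too low.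

How much of their change have the forming bonds made at that saddle point? The blind forecast that the transition state would be central does not hold: the two forming bonds have made 31% of their change in bond order at the transition state, on average: by that measure (under 40% early, over 60% late) it is early; where it lies on the way, in per cent of the stretch, is another measure.

Does one of C8-C4 and C1-C7 stand further along there? C8-C4 and C1-C7 are about equally far along at the transition state. On the sequence along the whole path, the blind forecast that C1-C7 would change before C8-C4 along the path stays open: the calculation does not settle it.

What do C8-C4 and C1-C7 look like at the far end of the stretch? 98% into the stretch of the path in which the bonds change, the electronic energy at B3LYP-D3(BJ)/def2-SVP in the gas phase stands at 25.3 kcal/mol below the complex of the two partners; C8-C4 is 1.60 Å long (bond order 0.91), C1-C7 is 1.64 Å long (0.94). At 98% of that stretch the path is not yet at its end: the energy there lies 14.5 kcal/mol above the minimum at the product end of the path. The whole step shows a -39.8 kcal/mol reaction energy in electronic energy between the minima at the two ends of the path at B3LYP-D3(BJ)/def2-SVP in the gas phase.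

How many stages does the path run in? The blind forecast that the path would run in one stage holds: the path runs in one stage.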